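`CC[C@:6]1(C2CCC2)[CH2:3][C:7](=O)[O:1]1`

The bonds to settle are those among C3, C6, C7 and O1, and the reaction as drawn names them: `CC[C@:6]1(C2CCC2)[CH2:3][C:7](=O)[O:1]1>>CC[C:6](C1CCC1)=[CH2:3].O=[C:7]=[O:1]`.

As drawn, from left to right, this step is a loss of carbon dioxide from a beta-lactone ([2+2] cycloreversion to an alkene).

Which bonds break? C3-C7 breaks and C6-O1 breaks. These two bonds share no atom. The drawing shows no new connection between atoms that were apart in the reactant.

Which bonds stay and change their order? C3-C6 rises to a double bond, and O1-C7 rises to a double bond. Both are single bonds of the lactone ring in the reactant, and both are still there on the product side.

What does the reactant look like? The molecule `CC[C@:6]1(C2CCC2)[CH2:3][C:7](=O)[O:1]1` holds two rings, each of four atoms. The lactone ring runs from C6 to C3, on to C7, on to O1 and back to C6. The other ring is the cyclobutyl group, and all its atoms are carbon.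

What sits on the reacting atoms? C6 carries an ethyl group and the cyclobutyl group beside its ring neighbours C3 and O1, and it has no hydrogen. It is the one stereocentre of the reactant. C3 is a methylene group with two hydrogens. C7 is the carbonyl carbon of the lactone and bears the exocyclic oxygen. O1 is the ring oxygen, joined to C6 and C7.

Where does each atom end up? C3 and C6 leave as the alkene `[CH2:3]=[C:6](CC)C1CCC1`. In it C6 keeps the ethyl group and the cyclobutyl group, and C3 is a methylene end. The stereocentre at C6 is gone. C7 and O1 leave with the carbonyl oxygen as carbon dioxide, `O=[C:7]=[O:1]`, in which C7 stands between two oxygens. The ethyl group and the cyclobutyl ring reappear unchanged in the alkene.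

What is left to ask? How high the climb is, how far the two breaking bonds have come at the saddle point, and where this step stands among its like.

Energies are electronic, at B3LYP-D3(BJ)/def2-SVP in the gas phase, counted from the minimum at the reactant end of the path; how far a bond has come means the share made of its change in Wiberg bond order between the path's two ends. The barrier comes to 31.9 kcal/mol, the reaction energy to -9.5 kcal/mol. The saddle point has C3-C7 at 1.75 Å (bond order 0.61) and C6-O1 at 2.24 Å (bond order 0.15).

On the mean the two breaking bonds have come 60% of their way at the saddle point; the 142 steps of its class computed alike show a median of 59%, eight of ten between 57% and 60%: this step lies at the upper edge of that span, within a point of its end. These steps split at their median reaction energy, -14.7 kcal/mol: the more downhill half has its saddle points at a median of 59%, the other half at 59%: within a point of each other: in this class the two halves do not part; this step is of the less downhill half. Three classes, computed alike and ordered by their median reaction energies, each with that median and, behind it, the median of how far the bonds have come at its saddle points: a diimide reduction of an alkyne, 67 steps: -89.5 kcal/mol, 15%; this step's class, 142 steps: -14.7 kcal/mol, 59%; a retro-hetero-Diels-Alder loss of carbon dioxide from a 3,6-dihydro-2-pyranone to a diene, 409 steps: -0.4 kcal/mol, 53%.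

Over the steps of this step's class the bond in C3-C7's place is the further along at the saddle point in 0 of every 100, the one in C6-O1's place in 98; in 2 the two are level or no call can be made; in this step C6-O1 is the further along. A next step of this step's class has 2 points to allow for around the class's median: eight of ten or more of its steps keep within that.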